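Groups on the reacting atoms first, read off `O=[N+]([O-])c1ccc([C:2](=[O:4])/[CH:8]=[C:3](/C(F)(F)F)[O:7][SiH3:1])cc1>>O=[N+]([O-])c1ccc(/[C:2]([O:4][SiH3:1])=[CH:8]/[C:3](C(F)(F)F)=[O:7])cc1`: C3 carries the trifluoromethyl group and O7, and O7 carries the silyl group, a silicon with three hydrogens and no other substituent. C2 carries O4 as a carbonyl oxygen and a phenyl ring with a nitro group para to C2. C8 stands between them and bears one hydrogen, drawn with a double bond to C3 and a single bond to C2.

The step drawn here, read from left to right, is a 1,5-shift of a silyl group between the two oxygens of a silyl enol ether of a 1,3-dicarbonyl compound.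

So the reactant is a ketone at C2 and a silyl enol ether across O7, C3 and C8. As drawn, C2 and O7 are cis on the double bond between C8 and C3, with the trifluoromethyl group trans to C2. The chain O4, C2, C8, C3, O7 holds all the carbons and oxygens that react, and Si1 is the one atom that changes partner. O7-Si1 breaks and O4-Si1 forms. Four further bonds change order along the chain: C3-O7 rises to a double bond, C8-C3 drops to a single bond, C2-C8 rises to a double bond and O4-C2 drops to a single bond. The nitro group, the phenyl ring and the trifluoromethyl group have no bond among the six that change.

What is new in the product is a ketone at C3, beside the trifluoromethyl group, and a silyl enol ether at C2, beside the aryl ring, with O4 cis to C3 on the new double bond.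

Geometries from B3LYP-D3(BJ)/def2-SVP; on them electronic energies in the gas phase, barriers from the reactant at its lowest located minimum.

The barrier of this step: 6.6 kcal/mol at B3LYP-D3(BJ)/def2-SVP; 7.0 kcal/mol at B3LYP-D3(BJ)/def2-TZVP; the move, +0.4 kcal/mol.

That move has a median of +0.7 kcal/mol in its class (96 steps computed alike) and runs from +0.2 kcal/mol to +1.4 kcal/mol in eight of ten: this step lies inside that span.

For a next step of this class computed alike: add the class's median to the barrier at B3LYP-D3(BJ)/def2-SVP and allow for 0.7 kcal/mol: in eight of ten or more of these steps the sum lay that near the barrier at B3LYP-D3(BJ)/def2-TZVP.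

On this step itself 6.6 kcal/mol with the median added gives 7.3 kcal/mol, 0.3 kcal/mol from the 7.0 kcal/mol at B3LYP-D3(BJ)/def2-TZVP: within that allowance; without the median added the miss is 0.4 kcal/mol; this step is itself among the 96 steps counted.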